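`CO[C:3]1=[N:2][C@@H:6](c2ccc(C#N)cc2)[CH2:4]1`

The bond that has to be broken is C4-C6, and no pair of atoms that is unbonded in the reactant becomes bonded. C4-C3 rises to a double bond, N2-C6 rises to a double bond, and C3-N2 drops to a single bond. The reactant is `COC1=N[C@@H](c2ccc(C#N)cc2)C1`, a four-membered ring of three carbon atoms and one nitrogen atom. Its labelled form is `CO[C:3]1=[N:2][C@@H:6](c2ccc(C#N)cc2)[CH2:4]1`. Going round the ring, C3 is double-bonded to N2, N2 is singly bonded to C6, C6 is singly bonded to C4, and C4 closes the ring at C3. C3 and C6 therefore stand across the ring from each other, each joined to both N2 and C4. C3 carries a methoxy group, attached through its oxygen atom, and bears no hydrogen. C4 is a methylene carbon with two hydrogen atoms and no other substituent. C6 carries one hydrogen atom and a phenyl ring, and that phenyl ring bears a cyano group para to C6. N2 carries no substituent. C6 is the one stereocentre of the drawn reactant.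

The product is `C=C(/N=C/c1ccc(C#N)cc1)OC`, with the labelled form `CO[C:3](/[N:2]=[CH:6]/c1ccc(C#N)cc1)=[CH2:4]`. It is an isomer of the reactant and an open chain, in which the four former ring atoms run in the order C4, C3, N2, C6. C4 keeps both its hydrogen atoms and is now a terminal methylene end. The methoxy group stays on C3, which stands between C4 and N2. The cyanophenyl group stays on C6, which keeps its hydrogen atom and forms the other end of the chain. C6 is no longer a stereocentre. The double bond at C6 is drawn in the (E) form, with the phenyl ring and C3 on opposite sides of it. No hydrogen atom moves, and the cyano group is the same in both structures.

For this reaction's class there is a card, counted over 41 reactions that we computed ourselves; as drawn, each is a four-electron ring opening of a 1-azetine, and each has a path that joins its two ends; all of them are computed here along the path that forms the new carbon-nitrogen double bond in the (E) form, and start from a 2-methoxy-1-azetine with a group at position 4. A barrier counts from the minimum at the reactant end of the path; all energies are electronic, at ωB97M-V/def2-TZVP//B3LYP-D3(BJ)/def2-SVP in the gas phase. The card's barriers have a median of 34.8 kcal/mol; eight of ten lie between 27.7 kcal/mol and 38.9 kcal/mol. Tried on its own members, each left out in turn, the median of the others misses the calculated barrier by 2.9 kcal/mol on the mean; 54% of these estimates lie within two kcal/mol. Made without this reaction, the estimate is 34.8 kcal/mol. The calculation gives a barrier of 34.8 kcal/mol. Against the card's middle eight tenths this barrier lies inside the span. The estimate came out exactly right, to the tenth; the card's mean error is 2.9 kcal/mol. At the saddle point, for C4-C6 the card's middle eight tenths run from 2.12 Å to 2.17 Å, the card's estimate is 2.16 Å, the calculated length 2.17 Å. As judged by how far its bonds have changed, the saddle point is central.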